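A: Start from the drawing, `FC(F)(F)[c:1]1c[cH:7][cH:10][cH:3][c:8]1[O:6][CH2:5][CH:2]=[CH2:4]`. The ether oxygen O6 sits on ring carbon C8 and carries an allyl chain through C5. One neighbour of C8, namely C1, bears the trifluoromethyl group. The other neighbour, C3, bears only hydrogen.
B: Which bonds must change to reach `FC(F)(F)[C:1]1=C[CH:7]=[CH:10][C@@H:3]([CH2:4][CH:2]=[CH2:5])[C:8]1=[O:6]`?
A: C3-C4 forms and O6-C5 breaks. C8-O6 rises to a double bond, and in the allyl chain C5-C2 rises to a double bond while C2-C4 drops to a single bond. The six reacting atoms close a ring at the transition state, in a chair shape.
B: What would one expect for the energies from the structures alone?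
A: The forecaster reasoned that the ring's special stabilisation would be only partly given up at the saddle point. It reasoned that the trifluoromethyl group would draw electron density from the ring and from the oxygen, so the barrier should lie a little above that of the parent ether. For the reaction energy, the forecaster argued that the new carbonyl and the new carbon-carbon bond would about balance what the ring and the ether bond give up. It expected the step to release a small amount of energy.
B: Then fix the convention.
A: Throughout, energies are given in electronic energy at ωB97M-V/def2-TZVP//B3LYP-D3(BJ)/def2-SVP in the gas phase, unless something else is named, and a barrier is counted from the reactant at its lowest located minimum. The calculation finds a 39.2 kcal/mol barrier in electronic energy above the reactant at its lowest located minimum at ωB97M-V/def2-TZVP//B3LYP-D3(BJ)/def2-SVP in the gas phase.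
B: And the verdict on that height?
A: The blind forecast of 33.0 kcal/mol for the barrier in electronic energy above the reactant at its lowest located minimum at ωB97M-V/def2-TZVP//B3LYP-D3(BJ)/def2-SVP in the gas phase came out 6.2 kcal/mol too low. On the balance between the two sides, the blind forecast of -4.0 kcal/mol for the reaction energy in electronic energy between the separate, relaxed molecules of the two sides at ωB97M-V/def2-TZVP//B3LYP-D3(BJ)/def2-SVP in the gas phase came out 14.2 kcal/mol too low.
B: Now the kinds of energy, one after another.
A: Zero-point energy is the vibrational energy that a molecule keeps even in its lowest vibrational state. For this step, going from electronic energy to electronic energy with zero-point energy at B3LYP-D3(BJ)/def2-SVP in the gas phase lowers the barrier, counted from the reactant at its lowest located minimum, by 1.4 kcal/mol. Next, going from electronic energy to enthalpy at B3LYP-D3(BJ)/def2-SVP in the gas phase lowers the barrier, counted from the reactant at its lowest located minimum, by 1.8 kcal/mol. With the harmonic treatment, going from electronic energy to free energy (harmonic, 1 atm) at B3LYP-D3(BJ)/def2-SVP in the gas phase moves the barrier, counted from the reactant at its lowest located minimum, by 0.3 kcal/mol, which counts as about the same.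
B: And with the low modes treated after Grimme?
A: That treatment leaves a 38.3 kcal/mol barrier in free energy (low modes after Grimme, 1 atm) above the reactant at its lowest located minimum at ωB97M-V/def2-TZVP//B3LYP-D3(BJ)/def2-SVP in the gas phase.
B: What about the standard state?
A: The other standard state has a 38.3 kcal/mol barrier in free energy (low modes after Grimme, 1 M) above the reactant at its lowest located minimum at ωB97M-V/def2-TZVP//B3LYP-D3(BJ)/def2-SVP in the gas phase.
B: Is there another starting point for the count?
A: Yes, the path itself ends in a minimum of its own, and from there the climb is a 36.8 kcal/mol barrier in electronic energy above the minimum at the reactant end of the path at ωB97M-V/def2-TZVP//B3LYP-D3(BJ)/def2-SVP in the gas phase.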